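Which bonds have to be made and broken in `CC(=O)N(C)[C:8]#[C:2][CH2:1][O:3][CH:5]=[CH2:6]>>CC(=O)N(C)[C:8]([CH2:6][CH:5]=[O:3])=[C:2]=[CH2:1]`, and what does each reacting atom bear in the product?

As drawn, from left to right, this step is a propargyl Claisen-type [3,3]-sigmatropic rearrangement to an allene.

C6-C8 is the bond to be made and O3-C1 the bond to be broken. Four further bonds among the reacting atoms change order. The reactant is an ynamide. Its nitrogen carries a methyl group and an acetyl group and is bonded to C8, one end of the C8-C2 triple bond. C2 is bonded to the methylene carbon C1, C1 to O3, and O3 to a vinyl group, in which C5 bears one hydrogen and C6, the terminal carbon, bears two. Neither C8 nor C2 bears a hydrogen. The chain C8, C2, C1, O3, C5, C6 has the two atoms of the new bond at its two ends, and at the saddle point these reacting atoms form a ring of six atoms.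

C6-C8 forms, and this new bond joins the terminal carbon of the vinyl group to the carbon that bears the nitrogen. O3-C1 breaks, C5-O3 rises to a double bond, and C6-C5 drops to a single bond. O3 is now the oxygen of an aldehyde group, C5 keeps its hydrogen, and C6 is a methylene link between C8 and that group. C2-C8 drops to a double bond and C1-C2 rises to a double bond. C8, C2 and C1 now form an allene: C2 is its middle carbon, C1 a methylene end with its two hydrogens, and C8 bears the nitrogen and the new side chain. The nitrogen keeps its methyl and acetyl groups.

In this class one molecule passes through the saddle point; level, geometries and harmonic frequencies: B3LYP-D3(BJ)/def2-SVP, gas phase; both barriers count from the reactant at its lowest located minimum.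

Zero-point energy is what a molecule's vibrations keep at absolute zero; a barrier takes in its change from starting point to saddle point.

A correction of -2.0 kcal/mol leads from 26.5 kcal/mol in electronic energy to 24.5 kcal/mol with zero-point energy.

In the 177 reactions counted for this class the median correction is -1.8 kcal/mol, four in five from -2.0 kcal/mol to -1.1 kcal/mol.

For a further reaction of the class: its electronic barrier less 1.8 kcal/mol, margin 0.7 kcal/mol: enough in at least four of five counted reactions.

What the median correction gives here, 24.7 kcal/mol, misses the computed 24.5 kcal/mol by 0.2 kcal/mol: inside the margin.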